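In `C=CC[N+:6](=[CH2:4])[O-:7].FC(F)(F)[CH:2]=[CH2:9]>>C=CC[N:6]1[CH2:4][C@H:2](C(F)(F)F)[CH2:9][O:7]1` the bonds to make are C4-C2 and O7-C9. On the other side of the ledger, C4-N6 drops to a single bond and C2-C9 drops to a single bond. N6-O7 is drawn single on both sides. Note to self: every pair of atoms bonded in the reactants stays bonded in the product, so nothing on this drawing breaks outright.

Start with the left partner, a nitrone. N6 carries a double bond to the methylene carbon C4, a single bond to O7 and an allyl group. As drawn, N6 has the formal plus and O7 the formal minus. The chain C4, N6, O7 is the three-atom unit that takes up the alkene. The right partner is a terminal alkene: C9 is its methylene end, and C2 is the carbon that bears the trifluoromethyl group. Five atoms carry all of this, three from the nitrone and two from the alkene.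

Now the connections. C4 goes to C2, and O7 goes to C9. Walk round the product: N6, C4, C2, C9, O7 and back to N6, a ring of five atoms in which N6 and O7 are still neighbours. The trifluoromethyl group stays on C2, which lies in the ring between C4 and C9 and is a stereocentre of the product. The three fluorines and the carbon holding them keep their bonds as drawn. The allyl group stays on N6, and none of the bonds that change touches its double bond. In the product N6 has three single bonds, to C4, to O7 and to the allyl carbon, and neither N6 nor O7 has a formal charge. Both new bonds belong to the same step: at the saddle point the reacting atoms form a ring of five atoms, and the transition state is endo.

Energies are electronic, at B3LYP-D3(BJ)/def2-SVP; the barrier is counted from the complex of the two partners; each number in a solvent rests on single points at the gas-phase geometries and is set against the gas phase; 0.5 kcal/mol or less counts as about the same.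

The calculation gives a barrier of 10.4 kcal/mol in the gas phase.

For acetonitrile, the conductor-like model raises the barrier by 1.1 kcal/mol; SMD raises it by 0.6 kcal/mol.

For toluene, the conductor-like model raises the barrier by 0.6 kcal/mol; SMD raises it by 0.4 kcal/mol: the second counts as about the same as in the gas phase.

Between the two solvents in the conductor-like model the barrier differs by 0.5 kcal/mol, which counts as about the same.

Charges are IAO charges.

The labelled atoms are the methylene carbon C4, the nitrogen N6 and the oxygen O7 of the nitrone and the alkene carbons C2 and C9, and at them C4-C2 and O7-C9 form while C4-N6 drops to a single bond and C2-C9 drops to a single bond.

Signs aside, the labelled atoms bear 0.27 e less charge at the transition state than at the reactant end of the path.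

Of every 100 of the 7,221 steps computed alike whose labelled atoms bear over 0.10 e less charge, signs aside, at the transition state, acetonitrile in the conductor-like model lowers the barrier in 31, leaves it about the same in 37 and raises it in 32: this step is one of the 32 with the higher barrier; in SMD acetonitrile raises this step's barrier.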